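Question: for the methyl shift `C[C:5](C)(/[N:9]=[NH+:6]\[CH2-:7])[CH3:2]>>C[C:5](C)=[N:9][NH:6][CH2:7][CH3:2]`, what would one forecast from the structures alone for the barrier, for the lengths of the two changing carbon-carbon bonds and for the position of the transition state, and what does the calculation give?

The forecaster thought of a methyl group handed from one carbon to another. The forecaster pictured the reacting atoms closing a five-membered ring at the saddle point, in which C2 would bridge C5 and C7. The forecaster reasoned that breaking a carbon-carbon bond at a quaternary carbon should be costly. It reasoned that the negative charge on C7 would push the shift and that a developing carbon-nitrogen double bond at C5 would help it. The forecaster held that the two remaining methyl groups on C5 would steady incipient positive character there, so that C2 should leave readily. The forecaster argued that the barrier should be considerable yet surmountable, because the old bond would have to give way in good part for the new one to form. It expected the breaking bond to be stretched and the forming bond to be the longer of the two. The forecaster concluded that the transition state would be central.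

Read off the drawing, the reactant `[CH2-:7]/[NH+:6]=[N:9]\[C:5](C)(C)[CH3:2]` carries a formal negative charge on C7 and a formal positive charge on N6, and C5 bears three methyl groups, one of them C2. In the product `[CH3:2][CH2:7][NH:6][N:9]=[C:5](C)C` no formal charges remain. Between the two drawings C7-C2 forms and C2-C5 breaks. The bond C5-N9 rises to a double bond, and N6-N9 drops to a single bond. The ring of reacting atoms counts five members: C2, C5, N9, N6 and C7.

Geometry comes next. The calculation places the methyl carbon between its two partners, with C7-C2 at 2.34 Å and C2-C5 at 2.23 Å at the transition state. On what the following quantities mean: the charges are IAO charges and the bond orders are of Wiberg's kind, in the IAO basis, at B3LYP-D3(BJ)/def2-SVP on the data set's geometries. The calculation gives a bond order of 0.43 for C7-C2 at the transition state and a bond order of 0.45 for C2-C5. For the two carbon-nitrogen bonds of the ring it gives a bond order of 1.33 for C7-N6 and a bond order of 1.42 for C5-N9. On the extent of change: the two forming and breaking bonds have made 48% of their change in bond order on average. The calculated charges are -0.50 e on C2 and 0.14 e on C5.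

Now the energies, and a convention for them: what follows is electronic energy at B3LYP-D3/TZVP in the gas phase wherever nothing else is named, with each barrier counted from the reactant as the data set optimised it on its own. The energies are the RGD1 data set's own, at B3LYP-D3/TZVP; the set assigned the saddle point to this reaction with a trained classifier and reports no path followed from it at a DFT level; bond orders and charges are ours, at B3LYP-D3(BJ)/def2-SVP on the data set's geometries. The calculation gives a 48.7 kcal/mol barrier in electronic energy at B3LYP-D3/TZVP in the gas phase (above the reactant as the data set optimised it on its own). For the balance between the two sides it gives a reaction energy of -28.5 kcal/mol in electronic energy at B3LYP-D3/TZVP in the gas phase (between the molecules of the two sides, each as the data set optimised it on its own). The way back carries a reverse barrier of 77.1 kcal/mol in electronic energy at B3LYP-D3/TZVP in the gas phase (above the product as the data set optimised it on its own).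

The verdicts, item by item. On the forming bond: the blind forecast of 2.25 Å for C7-C2 at the transition state came out 0.09 Å too short, which counts as a hit. On the breaking bond: the forecast of 2.10 Å for C2-C5 came out 0.13 Å too short, which counts as a hit. On the position of the saddle point: the blind forecast that the transition state would be central holds: the saddle point is central. On the height of the barrier: the blind forecast of 32.0 kcal/mol for the barrier in electronic energy at B3LYP-D3/TZVP in the gas phase (above the reactant as the data set optimised it on its own) came out 16.7 kcal/mol too low.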